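The bonds to be made in `COC(=O)[N:9]=[N+:3]=[N-:1].CS(=O)(=O)/[CH:5]=[CH:7]/C>>COC(=O)[N:9]1[N:3]=[N:1][C@@H:5](S(C)(=O)=O)[C@@H:7]1C` are N9-C7 and N1-C5, and none has to be broken: N9-N3 and C7-C5 each drop to a single bond. The azide molecule is a chain of three nitrogens, N9, N3 and N1, with the formal positive charge on the central N3 and the formal negative charge on N1. N9 is bonded to the carbonyl carbon of a methoxycarbonyl group, which makes the molecule methyl azidoformate. N1 is terminal and carries no further atom. The other molecule is an alkene in which each of the two doubly bonded carbons, C5 and C7, carries one hydrogen. C5 bears a methylsulfonyl group, whose sulfur carries two oxygens and a methyl group, and C7 bears a methyl group. These two substituents stand trans across the double bond. The new ring has five atoms, N9, N3, N1, C5 and C7, and C5 and C7 are now saturated ring carbons. A card (the numbers of one class's reactions, counted together) of this reaction's class rests on 48 reactions that we have computed ourselves; each is, as drawn, a 1,3-dipolar cycloaddition of an azide to an alkene; all of them pair an azide with an (E)-1,2-disubstituted alkene. The setting: electronic energy, ωB97M-V/def2-TZVP//B3LYP-D3(BJ)/def2-SVP, the gas phase; a barrier is measured from the separated molecules. The card's barriers: median 16.8 kcal/mol; eight in ten from 12.6 kcal/mol to 20.8 kcal/mol. The card's test on itself: each member is left out in turn and given the median of the others; the mean absolute error is 2.6 kcal/mol, and 46% of the estimates lie within two kcal/mol. Made without this reaction, the estimate is 16.8 kcal/mol. This reaction's barrier from the calculation itself is 19.6 kcal/mol. Among the card's barriers this one lies inside the span that holds eight of ten. The estimate is 2.8 kcal/mol too low; this miss is about as large as the card's mean error, 2.6 kcal/mol. At the saddle point, in eight of ten of the card's reactions N9-C7 measures between 2.03 Å and 2.16 Å; the card's estimate is 2.08 Å, the calculated length 2.12 Å; in eight of ten of the card's reactions N1-C5 measures between 2.05 Å and 2.26 Å; the card's estimate is 2.14 Å, the calculated length 2.24 Å. N1-C5 is the longer of the two forming bonds in the card's estimate and in the calculation alike.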